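Let us put on the board what the forecaster could see, and what it could not. It had the drawn structures, the list of bonds that change, the level and the medium. It had no energy, no length and no bond order from the calculation.

Here is the reactant, `NCC1C[CH:9]1[CH:2]=[O:4]`. A three-membered carbon ring carries an aminomethyl group on one ring carbon and a formyl group on the neighbouring one, C9. The products are `[O+:4]#[C-:2]` and `NCC1C[CH2:9]1`. Reading the drawing forward, C9-C2 breaks, C2-H2 breaks, and C9-H2 forms. The formyl group hands its hydrogen to the ring carbon that it leaves, and carbon monoxide departs. The reacting atoms C9, C2 and H2 form a ring of three atoms at the transition state.

Now the forecast. The forecaster reasoned that a hydrogen shared between two carbons would have poor overlap with both. It reasoned that the formyl carbon would have to pass through a geometry between its bent start and its linear end. The forecaster thought that nothing in the molecule would ease this, since the small ring would survive into the product and the amine would be too remote to take part. The barrier should therefore be the one that the forecaster thought typical of this family of reactions. For the geometry, it expected C9-C2 to be well stretched and C9-H2 to be still long. The forecaster judged that the heavy-atom bond would be largely broken and the carbon monoxide almost formed, so it expected a late transition state.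

We turn to the optimised saddle point, and we start with the carbon-carbon bond. The ring carbon and the formyl carbon begin with a C9-C2 distance of 1.48 Å at the reactant end of the path. The saddle point shows a C9-C2 distance of 2.09 Å at the transition state. On this stretch, the forecast of 2.05 Å for C9-C2 was 0.04 Å too short, which counts as a hit.

Next the hydrogen, and where it sits between its two carbons. The calculation finds a C9-H2 distance of 1.71 Å, and a C2-H2 distance of 1.10 Å. For reference, the old bond starts from a C2-H2 distance of 1.12 Å at the reactant end of the path, and the new bond ends as a C9-H2 distance of 1.09 Å at the product end of the path. As to the new bond at the saddle point, the blind forecast of 1.45 Å for C9-H2 at the transition state was 0.26 Å too short.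

How far have the bonds come in terms of electrons? A word on terms: by bond order is meant the Wiberg bond order in the IAO basis, by charge the IAO charge, at B3LYP-D3(BJ)/def2-SVP. Among the three bonds, C9-C2 has made 38% of its change in bond order at the transition state. For the two bonds to hydrogen, C2-H2 has made 10% of its change in bond order, and C9-H2 has made 8% of its change in bond order. The carbonyl bond appears as C2-O4 with a bond order of 2.11. Across the set, on average the three forming and breaking bonds stand at 19% of their change in bond order. The blind forecast that the transition state would be late does not hold: this is an early transition state.

The charges tell us where the hydrogen stands electronically. We see H2 with a charge of 0.09 e at the reactant end of the path, then H2 with a charge of 0.28 e at the transition state. The ring carbon goes from C9 with a charge of -0.19 e at the reactant end of the path to C9 with a charge of -0.32 e at the transition state.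

That leaves the height of the climb. Our convention on the board: unless something else is named, an energy here is an electronic energy at ωB97M-V/def2-TZVP on geometries from B3LYP-D3(BJ)/def2-SVP in the gas phase, and a barrier is counted from the minimum at the reactant end of the path. The two ends of the path are separated by a 3.4 kcal/mol reaction energy in electronic energy between the minima at the two ends of the path at ωB97M-V/def2-TZVP//B3LYP-D3(BJ)/def2-SVP in the gas phase. For the saddle point we have three functionals on one set of structures: keeping the structures of the saddle point and of the minima on both sides as B3LYP-D3(BJ)/def2-SVP gave them, the barrier in electronic energy above the minimum at the reactant end of the path in the gas phase is 88.4 kcal/mol at B3LYP-D3(BJ)/def2-SVP, 90.5 kcal/mol at M06-2X/def2-TZVP and 90.3 kcal/mol at ωB97M-V/def2-TZVP. Against the last of these values, the blind forecast of 82.0 kcal/mol for the barrier in electronic energy above the minimum at the reactant end of the path at ωB97M-V/def2-TZVP//B3LYP-D3(BJ)/def2-SVP in the gas phase was 8.3 kcal/mol too low.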